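Which bonds change in the step `C[C:4]1=[CH:1][CH2:7][CH2:9][CH:6]=[C:8]1c1cccnc1.[CH:12]#[CH:11]>>C[c:4]1[cH:1][cH:7][cH:9][cH:6][c:8]1-c1cccnc1.[CH2:12]=[CH2:11]`, and what stands at its reacting atoms? H7-C12 and H9-C11 form, while H7-C7 and C9-H9 break. As drawn, from left to right, this step is a transfer of two hydrogens from a cyclohexadiene to an alkyne, drawn as one step. The cyclohexadiene `C[C:4]1=[CH:1][CH2:7][CH2:9][CH:6]=[C:8]1c1cccnc1` is a six-membered carbon ring with two double bonds, and it carries a methyl group and a pyridine ring on neighbouring ring carbons. The pyridine ring is bound through the carbon next but one to its nitrogen. C4 bears the methyl group and C8 the pyridine ring, while C1 and C6, the outer ends of the diene, bear one hydrogen each. C7 and C9 are the two methylene carbons of the ring, bonded to each other and flanked by C1 and C6 respectively. H7 is one of the two hydrogens on C7, and H9 is one of the two on C9. The alkyne `[CH:12]#[CH:11]` is ethyne, with a triple bond C12-C11 and one hydrogen on each carbon. H7 passes from C7 to C12, and H9 passes from C9 to C11. The product ethene `[CH2:12]=[CH2:11]` has a double bond C12-C11, and each of its carbons bears two hydrogens. In the other product, `C[c:4]1[cH:1][cH:7][cH:9][cH:6][c:8]1-c1cccnc1`, the ring is a benzene ring, and C7 and C9 bear one hydrogen each. C7-C9, C7-C1, C9-C6 and C8-C4, drawn single in the cyclohexadiene, and C4-C1 and C6-C8, drawn double there, are bonds of that benzene ring. The two levels differ in how the energy is computed, not in the structures: the geometries are those of B3LYP-D3(BJ)/def2-SVP; electronic energies in the gas phase are used throughout; a reaction energy is the difference between the separate, relaxed molecules of the two sides. At M06-2X/def2-TZVP this step's reaction energy is -49.5 kcal/mol; at ωB97M-V/def2-TZVP it is -49.6 kcal/mol: a shift of -0.1 kcal/mol. For this class (46 counted steps), the same change of level shifts the reaction energy by -0.8 kcal/mol in the median, by -1.2 kcal/mol to -0.2 kcal/mol in eight of ten; among those counted, this step lies over that span. On a further step of the class, take 0.8 kcal/mol off its reaction energy at M06-2X/def2-TZVP to estimate the one at ωB97M-V/def2-TZVP, usually to within 0.6 kcal/mol, that span's farthest reach from its median; the margin tells how well the one level can stand in for the other in this class, not how accurate either is; 0.6 kcal/mol of margin on a median of 0.8 kcal/mol is more than half: what carries to a further step is the direction of the shift more than its size. Worked on this step, -49.5 kcal/mol less 0.8 kcal/mol makes -50.3 kcal/mol; the calculation at ωB97M-V/def2-TZVP has -49.6 kcal/mol; the difference, 0.7 kcal/mol, is outside the margin; if the 0.8 kcal/mol is left out, the gap comes to 0.1 kcal/mol, which is less: this step fares better without the rule.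

How often such an estimate holds was counted on some computed cases of the class; for further cases it may hold less often.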